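At the reactant end of the path two separate molecules lie side by side in a complex: the azide `N#CC[N:2]=[N+:5]=[N-:3]` and the terminal alkyne `Fc1ccc([C:4]#[CH:8])cc1`. In the azide, N2 carries the cyanomethyl group, N5 is the central nitrogen with the formal positive charge, and N3 is the terminal nitrogen with the formal negative charge. In the alkyne, C4 carries the fluorophenyl ring and C8 carries the hydrogen. The product `N#CC[n:2]1[n:5][n:3][c:4](-c2ccc(F)cc2)[cH:8]1` is a five-membered ring built from N2, N5, N3, C4 and C8. Comparison of the drawn structures shows what has to happen. N2-C8 forms, and N3-C4 forms. The triple bond between C8 and C4 is drawn as a ring bond in the product, and the three nitrogen atoms stay linked in the same sequence. The substituted nitrogen is thus joined to the unsubstituted carbon, and the terminal nitrogen to the carbon that bears the aryl group.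

Three questions are open. Where along the path does the energy reach its top, and how high is it? How do the two new bonds stand there? Do the two bonds change together or one after the other?

Two conventions are needed to follow the path: unless something else is named, an energy here is an electronic energy at B3LYP-D3(BJ)/def2-SVP in the gas phase, and a barrier is counted from the complex of the two partners; the bond orders are of Wiberg's kind, in the IAO basis and the charges are IAO charges.

The place to look at near the top of the climb is the pair of gaps between the ends of the azide and the two alkyne carbons. In the calculation, at 26% of the stretch of the path in which the bonds change the electronic energy at B3LYP-D3(BJ)/def2-SVP in the gas phase is 19.3 kcal/mol above the complex of the two partners, with N2-C8 at 2.22 Å (bond order 0.24), N3-C4 at 2.29 Å (0.23). Where does the saddle point itself lie? According to the computed path, the transition state lies at 30% of the stretch of the path in which the bonds change. The climb comes out as a barrier of 19.4 kcal/mol in electronic energy above the complex of the two partners at B3LYP-D3(BJ)/def2-SVP in the gas phase. A single-point energy on the same geometries yields a barrier of 23.2 kcal/mol in electronic energy above the complex of the two partners at ωB97M-V/def2-TZVP//B3LYP-D3(BJ)/def2-SVP in the gas phase.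

The next question is that of the sequence. One new bond ends at the carbon with the hydrogen, the other at the carbon with the aryl group, so the two ends of the alkyne are different as drawn. Does that difference show in the sequence? On this point, along the path N2-C8 and N3-C4 change together.

What remains is the product end, where the five atoms are to be looked at as a closed ring and the two new bonds as ring bonds. Close to that end, at 96% of the stretch of the path in which the bonds change the electronic energy at B3LYP-D3(BJ)/def2-SVP in the gas phase is 48.1 kcal/mol below the complex of the two partners, with N2-C8 at 1.46 Å (bond order 1.16), N3-C4 at 1.46 Å (1.19).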